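Exam question: which bonds have to be made and which have to change in `Cl[C:6]([CH:7]=[CH2:4])=[CH2:5].C/[CH:2]=[CH:1]/[N+](=O)[O-]>>C[C@@H:2]1[CH2:4][CH:7]=[C:6](Cl)[CH2:5][C@H:1]1[N+](=O)[O-]`, and what barrier does this step have in two kinds of calculation on one set of geometries, beside other steps of its class?

The step drawn here, read from left to right, is a Diels-Alder reaction.

Two bonds have to be made, C4-C2 and C5-C1, and no pair of bonded atoms comes apart. Three double bonds of the reactants are affected: C4-C7 drops to a single bond, C6-C5 drops to a single bond, and C2-C1 drops to a single bond. C7-C6, drawn single in the reactant, rises to a double bond.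

The diene `Cl[C:6]([CH:7]=[CH2:4])=[CH2:5]` is a chain of four carbons in the order C4, C7, C6, C5, with double bonds at both ends of the chain. Its chlorine stands on the inner carbon C6, C7 carries one hydrogen, and C4 and C5 are methylene ends. The alkene `C/[CH:2]=[CH:1]/[N+](=O)[O-]` holds the double bond C2-C1. C2 carries a methyl group and one hydrogen, C1 a nitro group and one hydrogen, and these two groups are drawn trans across the double bond. C4 thus joins the carbon with the methyl group, and C5 joins the carbon with the nitro group.

At the saddle point the reacting atoms form a ring of six atoms, and the transition state is endo.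

The product `C[C@@H:2]1[CH2:4][CH:7]=[C:6](Cl)[CH2:5][C@H:1]1[N+](=O)[O-]` holds a new six-membered carbon ring with one double bond, C7-C6, and the chlorine on C6. C1 now bears the nitro group and C2 the methyl group, each with one hydrogen, and both are stereocentres as drawn.

Barriers from the separated molecules, in electronic energy, in the gas phase, on geometries optimised at B3LYP-D3(BJ)/def2-SVP.

At B3LYP/def2-SVP this step's barrier is 23.2 kcal/mol, at B3LYP-D3(BJ)/def2-SVP 12.5 kcal/mol: a move by -10.7 kcal/mol.

Its class, 3,831 steps computed alike, has a median of -10.5 kcal/mol for that change, with eight of ten from -12.3 kcal/mol to -9.0 kcal/mol: this step lies inside that span.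

What to allow for on a next step of this class computed alike: 1.8 kcal/mol around the barrier at B3LYP/def2-SVP with the class's median added, as in eight of ten or more of these steps.

On this step itself 23.2 kcal/mol with the median added gives 12.7 kcal/mol, 0.2 kcal/mol from the 12.5 kcal/mol at B3LYP-D3(BJ)/def2-SVP: within that allowance.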